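In `C/[CH:4]=[N:6]/[C:7](C)=[CH:9]/O>>C[CH:4]1[N:6]=[C:7](C)[CH:9]1O` the bond to be made is C9-C4, and the bonds that change order are C7-C9, C7-N6 and C4-N6. A carbon-carbon bond forms, a carbon-nitrogen single bond becomes a double bond, a carbon-carbon double bond becomes a single bond and a carbon-nitrogen double bond becomes a single bond: this step and the other members of its class, steps that start from one molecule, taken from a public data set and computed anew, share this pattern of bonds. The sorting looks at the changing bonds and at which of them share an atom, at nothing beyond in the molecule; the members hold up to 10 non-hydrogen atoms. The reactant is an open chain with a double bond between C4 and N6, a single bond between N6 and C7, and a double bond between C7 and C9. It is an imine at one end and an enol at the other, linked through N6. C4, the imine carbon, carries a methyl group and one hydrogen. N6 carries no hydrogen and has C4 and C7 as its two neighbours. C7 carries a methyl group. C9, the enol carbon, carries a hydroxyl group and one hydrogen. C4 and C9 stand at the two ends of the chain, three bonds apart, and C9-C4 forms between them. In the same step, C7-C9 drops to a single bond, C4-N6 drops to a single bond and C7-N6 rises to a double bond. At the saddle point the reacting atoms form a ring of four atoms. New in the product is a four-membered ring with one double bond, C7-N6; C4 and C9 are now ring carbons with four single bonds each. On geometries from B3LYP-D3(BJ)/def2-SVP throughout: electronic energies in the gas phase, with barriers from the minimum at the reactant end of the path. At B3LYP-D3(BJ)/def2-SVP this step's barrier is 33.4 kcal/mol, at ωB97M-V/def2-TZVP 32.0 kcal/mol: a move by -1.4 kcal/mol. That move has a median of -0.8 kcal/mol in its class (289 steps computed alike) and runs from -3.4 kcal/mol to +0.7 kcal/mol in eight of ten: this step lies inside that span. Here the allowance outweighs the class's median move, -0.8 kcal/mol; take the barrier at B3LYP-D3(BJ)/def2-SVP of a next step computed alike and add the median of its class; the barrier at ωB97M-V/def2-TZVP should lie within 2.6 kcal/mol of that: of the steps counted, eight of ten or more bear that out. This step's own barriers, 33.4 kcal/mol at B3LYP-D3(BJ)/def2-SVP and 32.0 kcal/mol at ωB97M-V/def2-TZVP, differ by 1.4 kcal/mol; once the median is added the distance is 0.6 kcal/mol (the sum: 32.6 kcal/mol): within the allowance. This step is itself among the 289 steps counted.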